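I start with what is drawn. The reactant is `C=C[C@@H](COC)OC(=C)N(C)C`, with labels `COC[C@H:7]([CH:4]=[CH2:9])[O:6][C:5](N(C)C)=[CH2:3]`. C7 is the carbon to look at. It carries a methoxymethyl group, the oxygen O6 and the vinyl pair C4 and C9. On the other side of O6 sits C5. C5 bears a dimethylamino group and a double bond to the methylene C3. That gives a chain of six atoms: C3, C5, O6, C7, C4, C9.

Now the product, `COC/[CH:7]=[CH:4]\[CH2:9][CH2:3][C:5](N(C)C)=[O:6]`. I read off the changes. C3-C9 forms. O6-C7 breaks. C5-O6 rises to a double bond, and C7-C4 rises to a double bond. C3-C5 drops to a single bond, and C4-C9 drops to a single bond. The six reacting atoms make a ring at the transition state, and its shape on this path is a boat.

What would one expect from this alone? The forecaster reasoned that the dimethylamino group on C5 feeds electron density into the neighbouring double bond. It reasoned that this push would reach the oxygen and weaken its bond to C7. So the forecaster expected the cleavage at oxygen to run ahead of the carbon-carbon closure. The forecaster thought the amino push should ease the barrier, but that the boat shape should cost energy again through eclipsing and poorer orbital alignment. The forecaster judged that the transition state would be central, since bond breaking should be advanced there while bond making would still be weak. No intermediate was expected, so the path should run in one stage.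

Now I walk the path. I need conventions before any number. For the energies: energies are given in electronic energy at B3LYP-D3(BJ)/def2-SVP in the gas phase, unless something else is named, and a barrier is counted from the minimum at the reactant end of the path. For the bonds: bond orders are Wiberg bond orders in the IAO basis.

I go straight to the top and look at the two ends of the ring, the carbon-oxygen bond that opens and the carbon-carbon contact that closes. 41% into the stretch of the path in which the bonds change, the electronic energy at B3LYP-D3(BJ)/def2-SVP in the gas phase stands at 22.3 kcal/mol above the minimum at the reactant end of the path; C3-C9 is 2.50 Å long (bond order 0.27), O6-C7 is 1.93 Å long (0.43). This is the summit of the path, and the calculation finds a barrier in electronic energy above the minimum at the reactant end of the path at B3LYP-D3(BJ)/def2-SVP in the gas phase that comes to 22.3 kcal/mol. A single-point energy on the same geometry yields a barrier in electronic energy above the minimum at the reactant end of the path at ωB97M-V/def2-TZVP//B3LYP-D3(BJ)/def2-SVP in the gas phase that comes to 28.8 kcal/mol. On the height, the blind forecast of 28.0 kcal/mol for the barrier in electronic energy above the minimum at the reactant end of the path at B3LYP-D3(BJ)/def2-SVP in the gas phase was 5.7 kcal/mol too high.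

Where does this summit lie among the bond changes? The blind forecast that the transition state would be central holds: judged by how far the bond changes have come, the transition state is central.

Which of the two bonds is further on its way? I commit to asking each bond separately. O6-C7 reaches half of its change at 38% of the stretch of the path in which the bonds change. C3-C9 reaches half of its change at 58% of that stretch. The sequence: the blind forecast that O6-C7 would change before C3-C9 along the path holds: along the path C3-C9 lags behind O6-C7.

Is there any pause between the two events? As to the form of the path, the forecast that the path would run in one stage holds: the path has a single stage.

Then I move to the product end. What to look at now is the new carbon-carbon link and the gap left between oxygen and C7. 98% into the stretch of the path in which the bonds change, the electronic energy at B3LYP-D3(BJ)/def2-SVP in the gas phase stands at 11.5 kcal/mol below the minimum at the reactant end of the path; C3-C9 is 1.71 Å long (bond order 0.91), O6-C7 is 2.43 Å long (0.03).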